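Start with what hangs on the reacting atoms, as the drawing has them: `COC(=O)C[C:1]#[N+:2][S-:8].CS[C:5](C)=[CH2:6]>>COC(=O)C[C:1]1=[N:2][S:8][CH2:6][C@:5]1(C)SC`. The step drawn here, read from left to right, is a 1,3-dipolar cycloaddition of a nitrile sulfide to an alkene. On the left, `COC(=O)C[C:1]#[N+:2][S-:8]` carries a methylene group at C1, and that methylene is bonded to the carbonyl carbon of a methyl ester. C1 is triple-bonded to N2, which bears a formal plus charge, and N2 is bonded to S8, which bears a formal minus charge and has no other neighbour. The partner `[CH2:6]=[C:5](C)SC` is a small alkene with its double bond between C5 and C6. C5 carries a methyl group and a methylthio group, whose sulfur is bonded directly to C5, while C6 is a plain methylene end with two hydrogens. On the right stands `COC(=O)C[C:1]1=[N:2][S:8][CH2:6][C@:5]1(C)SC`, a neutral five-membered ring of three carbons, one nitrogen and one sulfur. Two bonds form: C1-C5 joins the nitrile carbon to the substituted alkene carbon, and S8-C6 joins the sulfur to the methylene end. C1-N2 drops to a double bond, C5-C6 drops to a single bond, and no bond breaks outright. The formal charges on N2 and S8 are gone from the product as drawn. C5 now bears four different groups and is drawn with a defined configuration. The comparison is of electronic energies in the gas phase; by reaction energy is meant the difference between the separate, relaxed molecules of the two sides; one set of geometries, optimised at B3LYP-D3(BJ)/def2-SVP, serves both levels. The reaction energy of this step is -48.1 kcal/mol at B3LYP-D3(BJ)/def2-SVP, -52.8 kcal/mol at ωB97M-V/def2-TZVP, a shift of -4.7 kcal/mol. Within the class, over 792 counted steps, the shift has its median at -7.6 kcal/mol; -9.4 kcal/mol to -6.3 kcal/mol holds eight of ten; this step is among those counted and lies over that span. For a further step of this class, the estimate of the reaction energy at ωB97M-V/def2-TZVP is the value at B3LYP-D3(BJ)/def2-SVP less 7.6 kcal/mol, usually to within 1.8 kcal/mol, as far as that span reaches from the median; that margin is on the change of level alone. Worked on this step, -48.1 kcal/mol less 7.6 kcal/mol makes -55.7 kcal/mol, where ωB97M-V/def2-TZVP gives -52.8 kcal/mol, 2.9 kcal/mol away, outside the margin.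

How often such an estimate holds was counted on some computed cases of the class; for further cases it may hold less often.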